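`C/[N:7]=[N+:2](\C)[N-:6]C(=O)C(F)(F)F.C[C:9](C)=[CH2:1]`

The bonds to be made are N7-C9 and N6-C1, read from the reaction `C/[N:7]=[N+:2](\C)[N-:6]C(=O)C(F)(F)F.C[C:9](C)=[CH2:1]>>C[N:7]1[N:2](C)[N:6](C(=O)C(F)(F)F)[CH2:1][C:9]1(C)C`, and none is broken outright. The step drawn here, read from left to right, is a 1,3-dipolar cycloaddition of an azimine to an alkene. The azimine is an open chain of three nitrogen atoms, N7, N2 and N6. N7 carries a methyl group and is joined by a double bond to N2, which carries another methyl group and the formal positive charge. N6 is joined to N2 by a single bond, holds the formal negative charge and bears a trifluoroacetyl group through its carbonyl carbon. The alkene is isobutene: C1 is a methylene end with two hydrogen atoms, and C9, joined to C1 by a double bond, carries two methyl groups. The chain ends N7 and N6 are the atoms that add across the alkene. The new bond N7-C9 joins a nitrogen with one methyl group to a carbon with two methyl groups. The new bond N6-C1 joins the nitrogen with the trifluoroacetyl group to the methylene carbon. N7-N2 drops to a single bond, and C9-C1 drops to a single bond. The product is a neutral ring of five members, with three nitrogen atoms in a row and two carbon atoms, and N2 and N6 carry no formal charge in it. Barriers are told in electronic energy, at B3LYP-D3(BJ)/def2-SVP; the geometries are those optimised in the gas phase, and a solvent model enters by single-point energies on them; barriers are heights above the separated molecules. For this step the calculation gives a barrier of 11.7 kcal/mol in a conductor-like polarizable continuum model of acetonitrile and of 11.2 kcal/mol in the SMD (solvation model based on density) continuum model of acetonitrile: a change of -0.5 kcal/mol. Looking at all 224 counted steps of this class, eight of ten shifts lie from -1.2 kcal/mol to -0.3 kcal/mol, around a median of -0.7 kcal/mol; this step belongs to those counted and lies within that span. If a further step of this class is in question, its barrier in the conductor-like model of acetonitrile less 0.7 kcal/mol stands for the one in the SMD model of acetonitrile; the margin that goes with the estimate is 0.5 kcal/mol (so far does the span reach from its median); such a margin leaves each model's own error aside; the margin of this class is larger than half of its median shift (0.5 kcal/mol against 0.7 kcal/mol): in eight of ten counted steps the barrier shifts the same way, by -1.2 kcal/mol at one end and -0.3 kcal/mol at the other. With this step's own numbers the rule reads 11.7 kcal/mol less 0.7 kcal/mol, or 11.0 kcal/mol, while the SMD model of acetonitrile gives 11.2 kcal/mol, and that leaves 0.2 kcal/mol, inside the margin; with nothing taken off the gap would be 0.5 kcal/mol. On the same geometries the more reliable ωB97M-V/def2-TZVP puts this step's gas-phase barrier 9.0 kcal/mol higher than B3LYP-D3(BJ)/def2-SVP does.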